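`FC(F)(F)[CH:7]=[CH2:4].Fc1ccc([C:2](=[O:1])[O:3][OH:9])cc1>>FC(F)(F)[C@H:7]1[CH2:4][O:9]1.Fc1ccc([C:2]([OH:1])=[O:3])cc1`

`[CH2:4]=[CH2:7].Fc1ccc([C:2](=[O:1])[O:3][OH:9])cc1>>[CH2:4]1[CH2:7][O:9]1.Fc1ccc([C:2]([OH:1])=[O:3])cc1`

The two reactions drawn here belong to one class: read from left to right, each is an epoxidation of an alkene by a peracid (the Prilezhaev reaction).

Both reactions use one oxidant, `[O:1]=[C:2]([O:3][OH:9])c1ccc(F)cc1`, a peracid: a benzene ring carries fluorine para to the carbon C2, and C2 bears the double-bonded O1 and a peroxide chain of O3, O9 and H9. Both also use an alkene with its double bond between C4 and C7, and C4 is a methylene end in each. The changes of bonding are common to the two reactions. O9-O3 breaks, while C4-O9 and C7-O9 form, and C4-C7 drops to a single bond. O9-H9 breaks and H9-O1 forms. Inside the acid part, C2-O1 drops to a single bond and O3-C2 rises to a double bond.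

One group separates the two reactions, and it stands on C7. In the trifluoromethyl member the alkene is `[CH2:4]=[CH:7]C(F)(F)F`, with a trifluoromethyl group on C7; in the hydrogen member it is ethene, `[CH2:4]=[CH2:7]`, with a hydrogen in that position. C7 is thus an alkene carbon and one of the two atoms that receive a new bond to O9, so the group sits directly on a reacting atom.

The oxygen-bearing product is an epoxide, a ring of three atoms: `FC(F)(F)[C@H:7]1[CH2:4][O:9]1` in the trifluoromethyl member, where the ring carbon C7 bears the group, and `[CH2:4]1[CH2:7][O:9]1` in the hydrogen member. The second product in both is the carboxylic acid `[O:3]=[C:2]([OH:1])c1ccc(F)cc1`, in which the former H9 sits on O1.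

The numbers compared are barriers at B3LYP-D3(BJ)/def2-SVP in the gas phase; for either member a barrier is the height above the separated molecules; each structure is optimised at B3LYP-D3(BJ)/def2-SVP, and the harmonic frequencies are computed on it at the same level; which barrier is the lower is said only for gaps over 1.0 kcal/mol; 298.15 K and 1 atm, ideal gas, are the conditions of the free energies; two freely moving molecules have become one body at the saddle point, which trades translation and rotation for vibration, and the free energy counts this trade where the electronic energy does not.

The trifluoromethyl member comes to a barrier of 17.8 kcal/mol in electronic energy, the hydrogen member to one of 14.9 kcal/mol: the two lie 2.9 kcal/mol apart, and the hydrogen member has the lower barrier.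

For the trifluoromethyl member the barrier in free energy is 28.3 kcal/mol, for the hydrogen member it is 24.8 kcal/mol; between the two lies a gap of 3.5 kcal/mol, the hydrogen member being the lower.

The trifluoromethyl member's barrier moves by +10.5 kcal/mol from electronic energy to free energy, the hydrogen member's by +9.9 kcal/mol; with its sign, as the hydrogen member's barrier less the trifluoromethyl member's, the gap reads -2.9 kcal/mol and then -3.5 kcal/mol: a move of 0.6 kcal/mol.

Taking the counted pairs of the class together, 551 pairs of 404 reactions, 10.9 kcal/mol is the median size of a barrier's move and 0.3 kcal/mol that of a gap's; eight of ten gaps move by 0.8 kcal/mol or less; where the gap is called in electronic energy, in 390 pairs, the order holds in free energy in 361, turns in none and is too close to call in 29; this pair is one of those counted.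

As for a further pair of this class, carry the gap over from electronic energy to free energy unchanged and allow 0.8 kcal/mol, which covers eight cases of ten; against a gap's 0.3 kcal/mol, a barrier's own median move is 10.9 kcal/mol: twice as much or more; the 0.8 kcal/mol comes from the spread of the gaps' moves and holds nothing of the error of the harmonic treatment.

Worked on this pair: a move of 0.6 kcal/mol, within the 0.8 kcal/mol that eight of ten keep; the pair's order holds: the hydrogen member has the lower barrier in electronic energy and in free energy.

How often such an estimate holds was counted on some computed cases of the class; for further cases it may hold less often.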